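Start with the groups, and read them straight off the drawing: `C[C:8](=[O:1])[CH:2]=[C:10]=[O:6].C[Si](C)(C)[C:3]#[CH:4]>>C[Si](C)(C)[c:3]1[c:10](=[O:6])[cH:2][c:8](C)[o:1][cH:4]1`. What sits on the reacting atoms of the oxoketene, `C[C:8](=[O:1])[CH:2]=[C:10]=[O:6]`? O1 is the oxygen of an acetyl group, doubly bonded to C8, and C8 carries a methyl group. C2, next to C8, carries one hydrogen. C10 is bonded to C2 and to O6 by double bonds and carries no further group. And the alkyne, `C[Si](C)(C)[C:3]#[CH:4]`? Its triple bond joins C3 and C4. C3 bears the trimethylsilyl group, attached through silicon, and C4 bears a single hydrogen. So the two alkyne carbons differ as drawn: one end has the silicon group, the other end has hydrogen.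

The step drawn here, read from left to right, is a [4+2] cycloaddition of an alpha-oxoketene with an alkyne to a 4H-pyran-4-one.

Which atoms of the oxoketene take part in new bonds? The two ends of the chain O1, C8, C2, C10 do: O1 at one end, C10 at the other. What do they bond to? O1-C4 forms, joining the acetyl oxygen to the hydrogen-bearing alkyne carbon. C10-C3 forms, joining the end carbon of the ketene to the silicon-bearing alkyne carbon. Two bonds form, and none breaks; the other changes stay between atoms that are already joined. O1-C8 drops to a single bond. C2-C10 drops to a single bond. C8-C2 rises to a double bond. The triple bond C4-C3 ends as a ring double bond.

Where do the groups stand in the product, `C[Si](C)(C)[c:3]1[c:10](=[O:6])[cH:2][c:8](C)[o:1][cH:4]1`? Walk round its ring: O1, C8, C2, C10, C3, C4, and back to O1, six atoms in all. C8 still bears the methyl group and sits beside the ring oxygen O1. C2 still bears its hydrogen and lies between C8 and C10. C10 carries O6 as the ring's carbonyl group. C3 still bears the trimethylsilyl group and is the neighbour of C10. C4 still bears its hydrogen and closes the ring at O1.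

A bond's progress is the share made of its change in Wiberg bond order from end to end of the path; the energies, electronic, in the gas phase, at B3LYP-D3(BJ)/def2-SVP, count from the complex of the two partners. The barrier comes to 17.9 kcal/mol, the reaction energy to -54.6 kcal/mol. The saddle point has O1-C4 at 2.22 Å (bond order 0.17) and C10-C3 at 2.09 Å (bond order 0.33). The 102 steps of its class, computed alike, have a median of 24% for how far the two forming bonds have come at the saddle point, and eight of ten lie between 15% and 27%; here it is 23% on the mean: this step lies inside that span. Halved at the median of their reaction energies, -58.8 kcal/mol, these steps show a median of 21% at the saddle points of the more downhill half and of 26% in the other half: in this class the bonds have come less far at the saddle points of the more downhill steps; this step is of the less downhill half. From class to class: of the 116 classes computed alike, the third whose median reaction energies are the most downhill (-107.7 kcal/mol to -31.9 kcal/mol) has its classes' saddle points at a median of 27%, the middle third 40%, the third at the uphill end (-6.0 kcal/mol to +37.8 kcal/mol) 51%; this step's class, at -58.8 kcal/mol, is of the first third; for related steps textbooks know this direction, the more downhill the earlier the saddle point, as the Hammond postulate. Over the steps of this step's class the bond in O1-C4's place is the further along at the saddle point in 0 of every 100, the one in C10-C3's place in 81; in 19 the two are level or no call can be made; in this step C10-C3 is the further along. On a next step of this step's class allow for 9 points to either side of the class's median: eight of ten or more of its steps lie within that; less far the more downhill that next step is.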